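Before any energy, what the drawing gives: `Fc1ccc([C:7]#[N+:5][O-:9])cc1.CS[C:4]#[CH:3]>>CS[c:4]1[o:9][n:5][c:7](-c2ccc(F)cc2)[cH:3]1`. C7 carries the fluorophenyl ring and sits in a triple bond to N5, which carries O9; N5 has a formal plus charge and O9 a formal minus. On the other partner, C4 carries the methylthio group through sulfur, and C3 is the terminal carbon with its hydrogen. C7 bonds to C3 and O9 bonds to C4, so two bonds form and a five-membered ring closes with C7, N5, O9, C4 and C3 in it. In the product the methylthio group stays on C4, next to O9, and the fluorophenyl ring stays on C7.

The step drawn here, read from left to right, is a 1,3-dipolar cycloaddition of a nitrile oxide to an alkyne.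

The forecaster reasoned that the fluorophenyl group would slightly lower the reactivity of the dipole. It reasoned that the methylthio group would donate into the triple bond and raise its energy. The forecaster expected these two effects to roughly cancel. It thought that bending a linear alkyne would carry a distortion cost. The forecaster expected a strongly exothermic step from two new sigma bonds and a new isoxazole ring. It reasoned that electronic energies would make the step look even more favourable.

Time for the calculation. The level is ωB97M-V/def2-TZVP//B3LYP-D3(BJ)/def2-SVP in the gas phase, the energies are given in electronic energy and a barrier is counted from the separated molecules, unless something else is named. For the climb to the saddle point, the calculation gives a barrier of 15.2 kcal/mol above the separated molecules, in electronic energy at ωB97M-V/def2-TZVP//B3LYP-D3(BJ)/def2-SVP in the gas phase. The blind forecast of 12.0 kcal/mol for the barrier in electronic energy above the separated molecules at ωB97M-V/def2-TZVP//B3LYP-D3(BJ)/def2-SVP in the gas phase lies 3.2 kcal/mol under the calculated value.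

Same saddle point, other zero: the two partners can also start from their complex, and that minimum carries a barrier of 20.8 kcal/mol above the complex of the two partners, in electronic energy at ωB97M-V/def2-TZVP//B3LYP-D3(BJ)/def2-SVP in the gas phase. The distance between the two zeros is an item of its own: counted from the complex of the two partners the barrier in electronic energy at B3LYP-D3(BJ)/def2-SVP in the gas phase is 7.9 kcal/mol higher than counted from the separated molecules. One caution: in a basis of this size each partner borrows the other's basis functions once the two are close, which lowers the complex and the transition state by a few kcal/mol against the separated molecules (basis-set superposition).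

Next item on my list: the same geometries under other levels. With the saddle point and the minima on both sides kept as optimised at B3LYP-D3(BJ)/def2-SVP, the barrier in electronic energy above the separated molecules in the gas phase comes to 8.6 kcal/mol at B3LYP-D3(BJ)/def2-SVP, 10.9 kcal/mol at B3LYP-D3(BJ)/def2-TZVP, 13.4 kcal/mol at M06-2X/6-31G(d), 14.7 kcal/mol at ωB97X-D/6-311+G(d,p) and 15.2 kcal/mol at ωB97M-V/def2-TZVP. Going through the shifts one at a time, with B3LYP-D3(BJ)/def2-SVP as the reference, B3LYP-D3(BJ)/def2-TZVP//B3LYP-D3(BJ)/def2-SVP gives a barrier, counted from the separated molecules, that is 2.3 kcal/mol higher, in electronic energy in the gas phase. Next, with B3LYP-D3(BJ)/def2-SVP as the reference, M06-2X/6-31G(d)//B3LYP-D3(BJ)/def2-SVP gives a barrier, counted from the separated molecules, that is 4.8 kcal/mol higher, in electronic energy in the gas phase. And for the third, with B3LYP-D3(BJ)/def2-SVP as the reference, ωB97X-D/6-311+G(d,p)//B3LYP-D3(BJ)/def2-SVP gives a barrier, counted from the separated molecules, that is 6.1 kcal/mol higher, in electronic energy in the gas phase.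

Continuum solvent comes last. The barrier, counted from the separated molecules, rises by 1.4 kcal/mol on the way from the gas phase into a conductor-like polarizable continuum model of toluene, at B3LYP-D3(BJ)/def2-SVP, in electronic energy, while the barrier, counted from the separated molecules, rises by 1.7 kcal/mol on the way from the gas phase into the SMD (solvation model based on density) continuum model of toluene, at B3LYP-D3(BJ)/def2-SVP, in electronic energy. The barrier, counted from the separated molecules, rises by 2.6 kcal/mol on the way from the gas phase into a conductor-like polarizable continuum model of acetonitrile, at B3LYP-D3(BJ)/def2-SVP, in electronic energy, while the barrier, counted from the separated molecules, rises by 2.3 kcal/mol on the way from the gas phase into the SMD (solvation model based on density) continuum model of acetonitrile, at B3LYP-D3(BJ)/def2-SVP, in electronic energy.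

Finally, where the step leads. The path ends in a -79.1 kcal/mol reaction energy between the minima at the two ends of the path, in electronic energy at ωB97M-V/def2-TZVP//B3LYP-D3(BJ)/def2-SVP in the gas phase. The same two minima also carry a -73.6 kcal/mol reaction energy between the minima at the two ends of the path, in electronic energy at B3LYP-D3(BJ)/def2-SVP in the gas phase. Next stands a -84.7 kcal/mol reaction energy between the separate, relaxed molecules of the two sides, in electronic energy at ωB97M-V/def2-TZVP//B3LYP-D3(BJ)/def2-SVP in the gas phase. The blind forecast of -70.0 kcal/mol for the reaction energy in electronic energy between the separate, relaxed molecules of the two sides at ωB97M-V/def2-TZVP//B3LYP-D3(BJ)/def2-SVP in the gas phase lies 14.7 kcal/mol over the calculated value.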